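Question: how high is the barrier of the step `C=C(O)[O:7][CH2:1]N.C[CH3:3]>>C=C(O)[OH:7].C[CH2:3][CH2:1]N`, and what does its transition state look like?

The forecaster pictured a concerted four-center exchange in which C3-H3 would add across C1-O7. Partner A is `C[CH3:3]`, which bears C3 and H3, and partner B is `C=C(O)[O:7][CH2:1]N`, which bears C1 and O7. In partner B, C1 carries the amino group and is joined to O7, and O7 links C1 to the carbon that bears the hydroxyl group and the methylene end. Partner A is a plain two-carbon chain. Across the step, H3 passes from C3 to O7, and C1 passes from O7 to C3. C3-H3 and C1-O7 break, while C1-C3 and O7-H3 form, and the reacting atoms make a ring of four atoms.

The forecaster argued that no charge separation would be available and that no pi system would relay electrons. It reasoned that the geometry would force H3 to bridge two centers at a small angle. It thought that C3 would be partly bonded to H3 and C1 at once, with poor overlap. The forecaster judged that the amino group might lend some electron density to C1 as O7 departed. O7 was thought to be a reasonable leaving group. The forecaster assumed that partner A would offer no activation because its carbon-hydrogen bond would be strong and nonpolar. The forecaster concluded that the step would be thermally inaccessible and put one figure on its barrier.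

For the balance of the step, the forecaster reasoned that the bonds lost and the bonds gained would roughly cancel. The forecaster inferred that such a step should have its transition state roughly midway, with all four bonds stretched. It expected H3 to be roughly shared between C3 and O7. The forecaster also guessed definite lengths for C1-O7 and C3-H3.

For the energies, the level is ωB97M-V/def2-TZVP//B3LYP-D3(BJ)/def2-SVP in the gas phase and the energies are given in electronic energy, unless something else is named; a barrier is counted from the separated molecules. What does it cost each partner to take up its shape at the transition state? The electronic distortion energy of partner B at B3LYP-D3(BJ)/def2-SVP in the gas phase, 57.4 kcal/mol, is larger than that of partner A, 12.6 kcal/mol. Once distorted, the partners meet with an electronic interaction energy of -9.8 kcal/mol between the two distorted partners at the transition state at B3LYP-D3(BJ)/def2-SVP in the gas phase. The 12.6 kcal/mol of electronic energy to distort partner A, the 57.4 kcal/mol of electronic energy to distort partner B and the electronic interaction energy of -9.8 kcal/mol between them add up to the barrier of 60.2 kcal/mol in electronic energy above the separated molecules at B3LYP-D3(BJ)/def2-SVP in the gas phase. The height of the step comes out as a barrier of 66.5 kcal/mol in electronic energy above the separated molecules at ωB97M-V/def2-TZVP//B3LYP-D3(BJ)/def2-SVP in the gas phase. The blind forecast of 78.0 kcal/mol for the barrier in electronic energy above the separated molecules at ωB97M-V/def2-TZVP//B3LYP-D3(BJ)/def2-SVP in the gas phase was 11.5 kcal/mol too high. The step as a whole carries a -0.6 kcal/mol reaction energy in electronic energy between the separate, relaxed molecules of the two sides at ωB97M-V/def2-TZVP//B3LYP-D3(BJ)/def2-SVP in the gas phase.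

Now the bonds, beginning with those that break. Partner A's breaking bond has C3-H3 at 1.10 Å at the reactant end of the path and then C3-H3 at 1.24 Å at the transition state. The forecast of 1.40 Å for C3-H3 was 0.16 Å too long. The breaking bond of partner B has C1-O7 at 1.46 Å at the reactant end of the path and then C1-O7 at 2.71 Å at the transition state. The forecast of 2.05 Å for C1-O7 was 0.66 Å too short. The two forming bonds show C1-C3 at 2.33 Å and O7-H3 at 1.47 Å. Their end points are C1-C3 at 1.54 Å at the product end of the path and O7-H3 at 0.97 Å.

The motion across the top of the climb is the next thing to look at, and the optimised structure has a single imaginary frequency of 651i cm-1. Of the stretching of the four forming and breaking bonds in the imaginary mode, O7-H3 makes up 61%. In the same mode, of the stretching of the four forming and breaking bonds in the imaginary mode, C3-H3 makes up 30%.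

Then the electrons. By bond order is meant the Wiberg bond order in the IAO basis, by charge the IAO charge, at B3LYP-D3(BJ)/def2-SVP. The oxygen of the breaking bond carries -0.37 e on O7 at the reactant end of the path and then -0.60 e on O7 at the transition state. The migrating atom carries 0.11 e on H3 at the reactant end of the path and then 0.23 e on H3 at the transition state. Between the molecules, partner A has given up 0.09 e of charge at the transition state, and partner B has taken up 0.09 e of charge at the transition state.

How far has each bond come? Among the breaking bonds, the bond order of C3-H3 at the transition state, 0.60, is larger than that of C1-O7, 0.08. Among the forming bonds, the bond order of C1-C3 at the transition state, 0.27, and that of O7-H3, 0.24, are about the same. Set against the forecast that it would be roughly shared, H3 is still bonded more to C3 than to O7. Set against the full change, C1-O7 has made 91% of its change in bond order at the transition state, and C3-H3 has made 38% of its change in bond order. For the new bonds, C1-C3 has made 27% of its change in bond order, and O7-H3 has made 28% of its change in bond order. The four forming and breaking bonds have made 46% of their change in bond order on average. Concerning the position of the transition state on the path, the blind forecast that the transition state would be central holds: the saddle point is central.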